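What does the forecaster think on seeing `CCC[C@H]([C@H](O)/C=C/C(=O)NCC(C)C)[OH:4].Cn1cc[n+:8]([C:6](C)=O)c1.CC(=O)[O-:5]>>CCC[C@H]([C@H](O)/C=C/C(=O)NCC(C)C)[O:4][C:6](C)=O.CC(=O)[OH:5].Cn1cc[n:8]c1`? The forecaster thought at once of one concerted move with no stable tetrahedral intermediate. It reasoned that neutral methylimidazole would be an excellent leaving group once C6 began to pyramidalize.

The change drawn is an acyl transfer from an acyl imidazolium ion to an alcohol, with a carboxylate taking the proton.

The forecaster was given the drawings, the changing bonds, the method and what was asked, and no number.

I fix the atoms now. O4 is a hydroxyl oxygen of the substrate, and it carries H4. The substrate has a second hydroxyl group, which bears no label. C6 is the acetyl carbon, bonded to N8 of the cationic ring. O5 is an oxygen of the acetate.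

I take the barrier next. The forecaster expected a tightly bound ion pair among the reactants. It reasoned that some of that attraction would be lost at the saddle point. It argued that neutralised charge and a strongly electrophilic C6 would help. It also thought acetate would be a strong base and that the proton would move readily. It judged that aligning the three partners would cost something.

I take the geometry after that. The forecaster pictured C6 as clearly pyramidal at the saddle point. It expected the proton to sit largely on acetate. O4 should then be a good nucleophile, with a short forming bond. It thought the cationic ring would make C6-N8 weak and long. It expected C6-N8 to stretch slightly beyond O4-C6 and to stay unbroken.

I turn to the calculation.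

The source of coordinates and energies is OrbMol v2, a neural network potential. The potential was built to copy ωB97M-V with def2-TZVPD. The electronic energies were corrected by a small network taught on like steps at the potential's target DFT level.

The measure is gas-phase electronic energy, from the path's first minimum; in that minimum the molecules form one complex.

I get a barrier of 12.5 kcal/mol. The blind forecast of 13.0 kcal/mol for the barrier came out 0.5 kcal/mol too high. Only one starting conformer and arrangement of the partners was followed.

For the whole step I note a reaction energy that comes to -14.2 kcal/mol from one end of the path to the other, with the products still together as one complex.

The proton comes next. The reactant shows O4-H4 of length 1.00 Å at the path's reactant end. The saddle point shows O4-H4 at 1.34 Å. On the acetate side I find H4-O5 of length 1.10 Å in the transition structure, and the product has H4-O5 at 0.98 Å at the path's end.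

The Wiberg bond orders were taken from GFN2-xTB. For the proton I read a bond order of 0.25 for O4-H4 in the transition structure and a bond order of 0.58 for H4-O5.

Now the bond that forms. The computed saddle point shows O4-C6 measuring 1.83 Å. The guess of 1.70 Å for O4-C6 was 0.13 Å too short. The same structure carries a bond order of 0.44 for O4-C6. The product has an O4-C6 length of 1.36 Å at the product end of the path.

Then the bond that breaks. I read a bond order of 0.79 for C6-N8 in the transition state. The reactant has C6-N8 measuring 1.46 Å at the start of the path. The saddle point has a C6-N8 separation of 1.53 Å. The forecast of 1.80 Å for C6-N8 proved 0.27 Å too long. Electronic energies hold no zero-point energy, and a hydrogen moves in this step. Not drawn is a hydrogen bond at all three points, from a hydroxyl hydrogen that stays on its atom to an oxygen (two bonds from O5). The path ends with the imidazole off the carbon, and a shallow adduct in between cannot be ruled out at the reference level.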